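Which hydrogen shift does this hydroxy ketone have open to it, and what does each one demand at the saddle point? The reactant is `C=C(C)[C:2](C[CH2:7][OH:8])=[O:1]`: a ketone carbon C2 that carries an isopropenyl group on one side and, on the other, a two-carbon chain with C7 bearing the hydroxyl oxygen O8. In both channels the hydrogen H7 sits on C7 in the reactant and on C2 in the product. What differs is everything around that shift.

Channel 2 is written `C=C(C)[C:2](C[CH2:7][OH:8])=[O:1]>>C=C(C)[CH:2](C[CH:7]=[O:8])[OH:1]`. Here two hydrogens change places. C7-H7 breaks and C2-H7 forms, while O8-H8 breaks and O1-H8 forms. In the product C7-O8 rises to a double bond and C2-O1 drops to a single bond, so the alcohol has become an aldehyde and the ketone an alcohol, all within one molecule. The reacting atoms form a ring of six atoms at the transition state.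

Channel 1 is written `C=C(C)[C:2](=O)[CH2:9][CH2:7]O>>O[CH:7]=[CH2:9].C=C(C)[CH:2]=O`. Only one hydrogen changes place, and the carbon chain is cut. C7-H7 breaks, C2-H7 forms and C9-C2 breaks, and C7-C9 rises to a double bond. The product side holds two molecules, the enol `C=CO` and the aldehyde `C=C(C)C=O`. The reacting atoms form a ring of four atoms at the transition state.

Three questions are open. How far has each bond come at each saddle point? How high is each barrier? And what about the shared C2-H7 bond goes with the barrier?

A word on the yardstick: bond orders are Wiberg bond orders in the IAO basis and charges are IAO charges, at B3LYP-D3(BJ)/def2-SVP on the data set's geometries. In channel 2 the two hydrogens can be asked about separately. For the one between the oxygens, O8-H8 has made 78% of its change in bond order at the transition state of channel 2, and O1-H8 has made 77% of its change in bond order. For the one between the carbons, C7-H7 has made 46% of its change in bond order, and C2-H7 has made 36% of its change in bond order. Setting the oxygen side against the carbon side: at the transition state of channel 2, O8-H8 is further along than C7-H7, and at the transition state of channel 2, C2-H7 is less advanced than O1-H8. The atoms at that saddle point carry a charge of 0.34 e on H8 at the transition state of channel 2 and a charge of 0.04 e on H7.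

Now channel 1, with its hydrogen and its carbon chain. On the hydrogen, C7-H7 has made 75% of its change in bond order at the transition state of channel 1, and C2-H7 has made 68% of its change in bond order. On the chain, C9-C2 has made 25% of its change in bond order. Hydrogen and chain side by side: at the transition state of channel 1, C9-C2 is less advanced than C2-H7. As for where both saddle points lie between their two sides, the transition state is central in both channels.

Next the energies, and the convention for them: barriers are counted from the reactant as the data set optimised it on its own; unless something else is named they are given in electronic energy, in the gas phase, at B3LYP-D3/TZVP. The energies are the RGD1 data set's own, at B3LYP-D3/TZVP; the set assigned each saddle point to its reaction with a trained classifier and reports no path followed from any of them at a DFT level; bond orders and charges are ours, at B3LYP-D3(BJ)/def2-SVP on the data set's geometries. For the two climbs the calculation finds that from channel 1 to channel 2 the barrier in electronic energy at B3LYP-D3/TZVP in the gas phase (above the reactant as the data set optimised it on its own) goes down by 18.1 kcal/mol, from 77.5 kcal/mol to 59.4 kcal/mol. The verdict on the fork is that channel 2 has the lower barrier of the two channels told here. The product sides differ as well: the reaction energy in electronic energy at B3LYP-D3/TZVP in the gas phase (between the molecules of the two sides, each as the data set optimised it on its own) on channel 1, 25.0 kcal/mol, is higher than that on channel 2, 8.6 kcal/mol.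

What sets the two saddle points apart on the atoms they share? For the hydrogen itself, the charge on H7 at the transition state of channel 1, 0.04 e, and that at the transition state of channel 2, 0.04 e, are about the same. For the carbon that gives it up, the charge on C7 at the transition state of channel 2, 0.13 e, is more negative than that at the transition state of channel 1, 0.18 e. For the bond that both channels make, the share of its change in bond order that C2-H7 has made at the transition state of channel 1, 68%, is larger than that at the transition state of channel 2, 36%. Does the share made by C2-H7 go along with the barrier here? In this pair the lower barrier in electronic energy at B3LYP-D3/TZVP in the gas phase goes with the smaller share of its change in bond order that C2-H7 has made at the transition state.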